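`C/[C:1](=[N:9]\O)[C:5](C)(N)[OH:7]`

Which bonds have to be made and broken among C1, C5, N9 and O7 in `C/[C:1](=[N:9]\O)[C:5](C)(N)[OH:7]>>C[C:1]1([OH:7])[N:9](O)[C:5]1(C)N`? In this step, as in every member of its class, a carbon-nitrogen bond forms, a carbon-oxygen bond forms, a carbon-oxygen bond breaks and a carbon-nitrogen double bond becomes a single bond; the members are steps that start from one molecule, all from a public data set and recomputed here. The class takes in which changing bonds share an atom and leaves out all else in a structure; in size the members go up to 9 non-hydrogen atoms.

What does the reactant hold at these atoms? It is a neutral oxime in which C1 is bonded to C5. C1 bears a methyl group and is double-bonded to N9, and N9 bears a hydroxy group. C5 bears a methyl group, an amino group and a hydroxy group, whose oxygen is O7.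

Which of the bonds between them change? C5-N9 forms, a new bond between the nitrogen of the double bond and the carbon that bears the hydroxy group. C1-O7 forms as well, and it links that same oxygen to the carbon of the double bond. C5-O7 breaks. C1-N9 drops to a single bond.

What do the reacting atoms make at the saddle point? C1, N9, C5 and O7 form a ring of four atoms.

What is new in the product? A three-membered ring of C1, C5 and N9 has closed. C1 now bears the methyl group and the hydroxy group of O7, C5 the methyl and amino groups, and N9 its hydroxy group.

Gas phase, electronic energies, barriers from the minimum at the reactant end of the path; the geometries come from B3LYP-D3(BJ)/def2-SVP.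

This step's barrier is 60.2 kcal/mol at M06-2X/def2-TZVP and 57.7 kcal/mol at ωB97M-V/def2-TZVP: it moves by -2.5 kcal/mol. Among the 74 steps of its class computed alike the median move is -2.6 kcal/mol; between -3.7 kcal/mol and -1.8 kcal/mol lie eight of ten: this step lies inside that span.

The barrier at ωB97M-V/def2-TZVP of a next step computed alike is estimated by its barrier at M06-2X/def2-TZVP with the class's median added, give or take 1.1 kcal/mol: the sum lay that near in eight of ten or more of the steps counted. With nothing added this step's barrier at M06-2X/def2-TZVP lies 2.5 kcal/mol from the one at ωB97M-V/def2-TZVP; the class's median brings it to 57.6 kcal/mol, which is 0.1 kcal/mol off: within the allowance. The 74 steps counted include this step.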